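`FC(F)(F)c1cccc(-c2ccc[c:6]([N:7]=[N+:4]=[N-:9])[n:2]2)c1`

Notes to self on this one. What is drawn around the reacting atoms: a pyridine ring with an azide group on C6, and the ring nitrogen N2 bonded directly to C6. The azide is a chain of three nitrogens: N7 attached to C6, then N4 with a formal positive charge, then the terminal N9 with a formal negative charge. The other ring carbon bonded to N2 carries a phenyl ring, and that phenyl ring has a trifluoromethyl group at its meta position. The reaction as drawn: `FC(F)(F)c1cccc(-c2ccc[c:6]([N:7]=[N+:4]=[N-:9])[n:2]2)c1>>FC(F)(F)c1cccc(-c2ccc[c:6]3[n:7][n:4][n:9][n:2]23)c1`.

The step drawn here, read from left to right, is an azide-tetrazole ring closure.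

In the reactant, N2 is bonded to its two ring carbons and nothing else, and N9 is bonded to N4 and nothing else. N2, C6, N7, N4 and N9 are linked in a row, so a bond between the two ends of that row closes a ring. N2-N9 is that new bond, and it is the one bond drawn as forming; none is drawn as breaking. What is new in the product is a five-membered tetrazole ring of four nitrogens and one carbon, fused to the pyridine ring and sharing C6 and N2 with it. N2 now bears a third ring bond, to N9, and the product is drawn with no formal charges.

Both barriers are electronic energies in the gas phase, counted from the reactant at its lowest located minimum, on geometries from B3LYP-D3(BJ)/def2-SVP. -3.4 kcal/mol: by so much this step's barrier moves from M06-2X/def2-TZVP, 23.5 kcal/mol, to ωB97M-V/def2-TZVP, 20.1 kcal/mol. Among the 430 steps of its class computed alike the median move is -3.4 kcal/mol; between -3.6 kcal/mol and -2.9 kcal/mol lie eight of ten: this step lies inside that span. On a next step computed alike the M06-2X/def2-TZVP barrier and the class's median together estimate the barrier that ωB97M-V/def2-TZVP would give, allowance 0.5 kcal/mol: it held in eight of ten or more of these steps. Taken as it is, this step's barrier at M06-2X/def2-TZVP misses the one at ωB97M-V/def2-TZVP by 3.4 kcal/mol; counting the median in, the sum is 20.1 kcal/mol, the distance 0.0 kcal/mol: within the allowance. The 430 steps counted include this step.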